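What actually happens to the atoms in `C[O:7][C:6][CH2:2]c1cccc(F)c1>>C[O:7]/[CH:6]=[CH:2]/c1cccc(F)c1`?

Start with the bonds that change: H2-C6 forms and H2-C2 breaks. The step drawn here, read from left to right, is a 1,2-shift of hydrogen in a singlet carbene.

Now read the left side of the drawing. C6 carries the methoxy group through O7, is joined to C2 and holds no hydrogen. C2 holds H2, a second hydrogen and the fluorinated phenyl ring. On the right side, C2-C6 rises to a double bond, and C6 carries the former H2 beside the methoxy group, while the ring stays on C2.

That leaves several open questions. How long are the two bonds to H2 at the transition state? How far has each bond changed there? Which carbon gives up electrons as H2 crosses? How high is the climb, and where does the step end?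

Take the lengths. The path begins with H2-C2 measuring 1.11 Å at the reactant end of the path and finishes with H2-C6 measuring 1.09 Å at the product end of the path. Between those ends, the saddle point has 1.32 Å for H2-C6 and 1.33 Å for H2-C2 at the transition state.

Bond orders are Wiberg bond orders in the IAO basis and charges are IAO charges, at B3LYP-D3(BJ)/def2-SVP. With that settled, how far has each bond come? H2-C6 has covered 46% of the way to its product bond order at the transition state, and H2-C2 has covered 51% of the way to its product bond order. The bond orders themselves are H2-C6 with a bond order of 0.45 and H2-C2 with a bond order of 0.45. On average the two forming and breaking bonds stand at 49% of their change in bond order, and the saddle point is central. The path runs in one stage.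

What of the bonds from C6 to its neighbours? The saddle point has C2-C6 with a bond order of 1.39 at the transition state and O7-C6 with a bond order of 1.21.

Now the electrons. Between the two carbons, which one gives them up? C2 carries -0.28 e on C2 at the reactant end of the path and -0.18 e on C2 at the transition state. For C6 the corresponding values are 0.00 e on C6 at the reactant end of the path and -0.11 e on C6 at the transition state. The hydrogen in transit has 0.14 e on H2 at the reactant end of the path and 0.23 e on H2 at the transition state.

Now the climb. The level is ωB97M-V/def2-TZVP//B3LYP-D3(BJ)/def2-SVP in the gas phase and the energies are given in free energy (harmonic, 1 M), unless something else is named; a barrier is counted from the minimum at the reactant end of the path. Crossing the saddle point takes a barrier of 19.9 kcal/mol in free energy (harmonic, 1 M) above the minimum at the reactant end of the path at ωB97M-V/def2-TZVP//B3LYP-D3(BJ)/def2-SVP in the gas phase.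

Does a continuum medium move that figure? Going from the gas phase to the SMD (solvation model based on density) continuum model of acetonitrile at B3LYP-D3(BJ)/def2-SVP, in electronic energy, moves the barrier, counted from the reactant at its lowest located minimum, by 0.5 kcal/mol, which counts as about the same.

Where does the step end, once the former H2 sits on C6? The calculation closes the step with a reaction energy of -46.8 kcal/mol in free energy (harmonic, 1 M) between the minima at the two ends of the path at ωB97M-V/def2-TZVP//B3LYP-D3(BJ)/def2-SVP in the gas phase.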